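The forecaster thought first of a hydrogen moving round a ring. In `[H]/N=[C:3](\[C:5](C)=[C:9]=[CH:6]C)[CH3:1]` the imine carbon C3 carries a methyl group, C1 with its hydrogen H1, and an allenyl group that begins at C5 and runs through C9 to C6. The products are `N=[C:3]=[CH2:1]` and `C[CH2:6][C:9]#[C:5]C`. The C1-H1 bond breaks, the C6-H1 bond forms, and the C3-C5 bond breaks. The reacting atoms H1, C1, C3, C5, C9 and C6 make up a ring of six atoms at the transition state.

How high would the barrier be? The forecaster reasoned that giving up a methyl carbon-hydrogen bond and a carbon-carbon single bond in the same step should cost a good deal. It thought that the alkyne and the cumulated product would give some of that cost back. The forecaster judged that the step would be close to thermoneutral or somewhat against the products, so the transition state should not be especially early.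

What would the transition state look like? The forecaster pictured the hydrogen about midway in its transfer, with C1-H1 expected to be stretched accordingly. It reasoned that C3-C5 should be stretched clearly beyond a normal single bond yet should remain short of full separation. The forecaster concluded that the geometry would be central.

Now the geometry of the optimised structures. The methyl bond starts as C1-H1 at 1.10 Å at the reactant end of the path, and the saddle point shows C1-H1 at 1.44 Å at the transition state. For this bond, the forecast of 1.38 Å for C1-H1 was 0.06 Å too short, which counts as a hit. On the other side of the hydrogen the calculation has C6-H1 at 1.35 Å.

The carbon-carbon bond comes next. It starts as C3-C5 at 1.50 Å at the reactant end of the path and is found as C3-C5 at 2.31 Å at the transition state. The forecast of 2.15 Å for C3-C5 was 0.16 Å too short.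

Which atoms move at the saddle point? The structure has a single imaginary frequency of 1304i cm-1. Within that mode, C1-H1 makes up 51% of the stretching of the three forming and breaking bonds in the imaginary mode, C6-H1 makes up 48% of the stretching of the three forming and breaking bonds in the imaginary mode, and C3-C5 makes up 1% of the stretching of the three forming and breaking bonds in the imaginary mode.

The energy is the next question, and a convention is needed: what follows is electronic energy at M06-2X/def2-TZVP on geometries from B3LYP-D3(BJ)/def2-SVP in the gas phase wherever nothing else is named, with each barrier counted from the minimum at the reactant end of the path. With other functionals on the same geometries the calculation yields a barrier in electronic energy above the minimum at the reactant end of the path at B3LYP-D3(BJ)/def2-SVP in the gas phase that comes to 71.3 kcal/mol, and also a barrier in electronic energy above the minimum at the reactant end of the path at ωB97M-V/def2-TZVP//B3LYP-D3(BJ)/def2-SVP in the gas phase that comes to 77.3 kcal/mol. The climb from the reactant to the saddle point is a barrier in electronic energy above the minimum at the reactant end of the path at M06-2X/def2-TZVP//B3LYP-D3(BJ)/def2-SVP in the gas phase that comes to 75.1 kcal/mol. Against that number, the blind forecast of 50.0 kcal/mol for the barrier in electronic energy above the minimum at the reactant end of the path at M06-2X/def2-TZVP//B3LYP-D3(BJ)/def2-SVP in the gas phase was 25.1 kcal/mol too low. Between the two ends the computed path has a reaction energy of 29.4 kcal/mol in electronic energy between the minima at the two ends of the path at M06-2X/def2-TZVP//B3LYP-D3(BJ)/def2-SVP in the gas phase. At this level the step is further uphill than the forecaster had guessed.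

How far have the bonds come at the saddle point? Here bond orders are Wiberg bond orders in the IAO basis and charges are IAO charges, at B3LYP-D3(BJ)/def2-SVP. For the hydrogen transfer, C1-H1 has covered 54% of the way to its product bond order at the transition state and C6-H1 has covered 50% of the way to its product bond order. For the cleavage, C3-C5 has covered 72% of the way to its product bond order. Over the whole set, the three forming and breaking bonds have made 59% of their change in bond order on average, and the structure has a synchronicity of 0.89 at the transition state. As to where the saddle point lies on the path, the blind forecast that the transition state would be central holds: the transition state is central.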